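Bonds to make in `[CH:7]#[N+:1][NH-:6].CO/[CH:3]=[CH:9]/[N+](=O)[O-]>>CO[C@H:3]1[NH:6][N:1]=[CH:7][C@@H:9]1[N+](=O)[O-]`: C7-C9 and N6-C3. Bonds to take down by one order as drawn: C7-N1, from triple to double, and C9-C3, which drops to a single bond. As drawn, from left to right, this step is a 1,3-dipolar cycloaddition of a nitrile imine to an alkene.

The nitrile imine is `[CH:7]#[N+:1][NH-:6]`, a chain of three heavy atoms. C7 is its carbon end and bears one hydrogen; it is triple-bonded to N1, which carries a formal plus charge. N1 is singly bonded to N6, and N6 bears one hydrogen and a formal minus charge. The two ends of the chain are C7 and N6, and these are the two atoms of this molecule that take up new bonds. The alkene is `CO/[CH:3]=[CH:9]/[N+](=O)[O-]`, trans as drawn across the double bond between C3 and C9. C3 bears a methoxy group through its oxygen, C9 bears a nitro group through its nitrogen, and each of the two carbons has one hydrogen. The drawn product gives the pairing of the ends: C7, the carbon end, joins C9, the carbon with the nitro group; N6, the nitrogen end, joins C3, the carbon with the methoxy group. At the saddle point the reacting atoms form a ring of five atoms.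

The product `CO[C@H:3]1[NH:6][N:1]=[CH:7][C@@H:9]1[N+](=O)[O-]` has a five-membered ring of C3, N6, N1, C7 and C9, closed by the new C7-C9 and N6-C3 bonds. C3 and C9 are drawn as stereocentres, N6 still has its hydrogen, and the formal charges on N1 and N6 are gone.

Electronic energies in the gas phase, barriers from the separated molecules; both levels on geometries from B3LYP-D3(BJ)/def2-SVP. At B3LYP-D3(BJ)/def2-SVP this step's barrier is 2.5 kcal/mol, at B3LYP-D3(BJ)/def2-TZVP 4.9 kcal/mol: a move by +2.4 kcal/mol. The class's own record, 173 steps computed alike: a median move of +2.6 kcal/mol, eight of ten from +2.1 kcal/mol to +3.9 kcal/mol: this step lies inside that span. Add the class's median to a barrier at B3LYP-D3(BJ)/def2-SVP: in eight of ten or more of these steps the sum lay within 1.3 kcal/mol of the barrier at B3LYP-D3(BJ)/def2-TZVP; on a next step of the class allow for as much. For this step the sum is 5.1 kcal/mol and the barrier at B3LYP-D3(BJ)/def2-TZVP 4.9 kcal/mol: 0.2 kcal/mol apart, within the allowance; taken as it is, the barrier at B3LYP-D3(BJ)/def2-SVP misses that at B3LYP-D3(BJ)/def2-TZVP by 2.4 kcal/mol; this step is one of the 173 steps counted.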